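On seeing `C/[CH:9]=[C:6](O)\[CH:8]=[CH:4]/N` and `C[C@@H:9]1[C:6](O)=[CH:8][C@H:4]1N`, the forecaster thought of a thermal ring closure of a conjugated diene. The four carbon atoms C9, C6, C8 and C4 make up the chain of the open form. In the product C4 is joined to C9, so a ring of four atoms closes. C4-C9 forms, and no bond breaks. C6-C9 drops to a single bond, C6-C8 rises to a double bond, and C8-C4 drops to a single bond. The methyl group stands on C9, the amino group on C4 and the hydroxy group on C6.

The forecaster reasoned that two π bonds are traded for one σ bond and one π bond while a small ring is built. It reasoned that such a closure should cost energy overall. An energy-consuming step should, in the forecaster's view, have a transition state that lies late on the path. The forming bond was therefore expected to be already fairly short there. The forecaster judged that the three substituents would change this picture little. It mistakenly thought that the amino group could turn outward at no extra cost, though the Z geometry of C8-C4 holds that group inward, and it thought that the hydroxy group would be roughly neutral. The forecaster held that the donor groups do not stand in a push-pull arrangement, so it expected no strong polarization that could ease the climb. The barrier guessed on these grounds should thus be that of an unassisted closure.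

The geometry comes before the energies. At the saddle point the calculation gives a C4-C9 distance of 2.32 Å at the transition state, and the closed ring shows a C4-C9 distance of 1.60 Å at the product end of the path. For what follows, bond orders are Wiberg bond orders in the IAO basis and charges are IAO charges, at B3LYP-D3(BJ)/def2-SVP. The calculation gives a C4-C9 bond order of 0.44 at the transition state, and around the ring it gives a C6-C9 bond order of 1.27, a C6-C8 bond order of 1.51 and a C8-C4 bond order of 1.23. On the new bond, C4-C9 has made 45% of its change in bond order. The charges at the two ends of the chain can be followed along the path. The calculation finds -0.26 e on C9 at the reactant end of the path and 0.00 e on C4. At the saddle point it finds -0.27 e on C9 at the transition state and 0.05 e on C4. As for the course of the closure, the path has a single stage.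

Now the energies: barriers are counted from the minimum at the reactant end of the path; unless something else is named they are given in electronic energy, in the gas phase, at ωB97M-V/def2-TZVP//B3LYP-D3(BJ)/def2-SVP. The calculation gives a barrier of 53.8 kcal/mol in electronic energy above the minimum at the reactant end of the path at ωB97M-V/def2-TZVP//B3LYP-D3(BJ)/def2-SVP in the gas phase. For the step as a whole it gives a reaction energy of 10.5 kcal/mol in electronic energy between the minima at the two ends of the path at ωB97M-V/def2-TZVP//B3LYP-D3(BJ)/def2-SVP in the gas phase.

The guesses can now be taken one by one. On the length of the new bond, the blind forecast of 2.15 Å for C4-C9 at the transition state came out 0.17 Å too short. On the place of the saddle point along the path, the blind forecast that the transition state would be late does not hold: the transition state is central. On the height of the climb, the blind forecast of 42.0 kcal/mol for the barrier in electronic energy above the minimum at the reactant end of the path at ωB97M-V/def2-TZVP//B3LYP-D3(BJ)/def2-SVP in the gas phase came out 11.8 kcal/mol too low.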